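What sits on the reacting atoms, and what does the drawing settle? The reaction as drawn is `C1CCc2nc(SC[C:8]#[CH:2])[nH]c(c21)=O.[N+:4](=[N:9]c1ccc(cc1)OC)=[N-:5]>>O=c1c2c(nc(SC[c:8]3[cH:2][n:9]([n:4][n:5]3)-c3ccc(cc3)OC)[nH]1)CCC2`. In the substrate, C2 is the terminal alkyne carbon and bears one hydrogen. Its neighbour C8 carries a methylene group, whose sulfur links it to a carbon of the fused ring system. In the anisyl azide, N9 bears the aryl ring with its methoxy group, N4 is the central nitrogen, and N5 is the terminal one.

Read left to right, the step is a cycloaddition of an azide to a terminal alkyne that gives the 1,4-triazole.

Which bonds have to form? The drawing names two: C2-N9 and C8-N5 are new bonds in the product. It gives no barrier and no distance, so what could reasonably have been foreseen? The forecaster had the structures, the bonds that change, the method and the questions, but no number. The forecaster judged the alkyne to be only weakly activated. It reasoned that the sulfur and the heterocycle would lower the acceptor orbital of the triple bond only slightly. The methoxy group should help the donor interaction only modestly. The forecaster argued that bending the azide and the alkyne would be the main cost. It thought that attraction between the partners would offset a little of that cost.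

For the geometry, the forecaster expected C8-N5 to be the shorter of the two forming bonds at the saddle point. It reasoned that N5 would be unhindered and that the aryl group would encumber N9. It judged that the substituent on C8 would polarise the alkyne only slightly. Behind both geometries and energies stands a neural network potential named OrbMol v2. The potential was fitted to ωB97M-V/def2-TZVPD. A small network taught on like steps at the potential's target DFT level corrected both geometries and energies.

So how long are these two bonds at the transition state? C2-N9 in the transition structure, 2.14 Å, and C8-N5, 2.14 Å, are about the same. On the bond to the aryl-bearing nitrogen, the blind guess of 2.21 Å for C2-N9 at the saddle point proved 0.07 Å too long. The guess of 2.11 Å for C8-N5 turned out 0.03 Å too short. What do those distances have to be measured against? The two new bonds of the product come out with C2-N9 measuring 1.35 Å at the path's end and a C8-N5 distance of 1.36 Å at the product end.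

A distance leaves open how much bonding stands behind it, so what do the bond orders say? GFN2-xTB provided the Wiberg bond orders and the charges. The saddle point has C2-N9 with a bond order of 0.24 at the saddle point and C8-N5 with a bond order of 0.27. And the two bonds whose order goes down? The same structure shows C2-C8 with a bond order of 2.58 and N4-N5 with a bond order of 2.08.

Only now can the energy be asked for: how high is the barrier? Gas-phase electronic energy is meant, counted from the separated molecules. The computation yields a 19.4 kcal/mol barrier for this step. The blind guess of 20.0 kcal/mol for the barrier came out 0.6 kcal/mol too high. And what is the balance of the whole step? The two sides are separated by an energy change of -75.7 kcal/mol between the isolated, relaxed molecules of the two sides. The path began from one starting conformer.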